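Notes to self on one step: `C=[C:8](C)/[N:2]=[N:4]\[CH3:9]>>[N-:2]=[N+:4]=[CH2:9].C=[CH:8]C`.

The forecaster thought of a retro-ene-type fragmentation on seeing these structures. H9 would cross from C9 to C8 and C8-N2 would break in that same motion. Electrons should run through the azo group and leave diazomethane beside propene. The forecaster reasoned that the cycle of moving atoms would hold just five members: H9, C9, N4, N2 and C8. It pictured a bent hydrogen bridge in so tight a ring. It reasoned that such a bridge should cost energy at the saddle point. The forecaster judged that the step should be clearly endothermic. It argued that a conjugated azoalkene would give way to an energy-rich dipole. It reasoned that an endothermic step should have a late transition state. A late saddle point should have the new C8-H9 bond well on its way. The breaking C9-H9 bond should be stretched more than that. The forecaster concluded that the tight ring and the endothermic outcome should both weigh on the barrier. It guessed one figure for that barrier and one length each for C8-H9 and C9-H9, and it guessed a late transition state.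

Now the drawing itself, for my own reference. C8 carries a methyl group and a methylene end, and it is joined to N2. N2 is double-bonded to N4, and N4 holds C9, the methyl carbon that bears H9. C8-H9 forms, while C8-N2 and C9-H9 break. C9-N4 rises to a double bond. On the product side, N2 has the formal negative charge and N4 the formal positive one, and C8 ends up in propene with H9 attached.

Geometry comes next. The saddle point carries a single imaginary frequency of 1298i cm-1. H9 begins on C9, with a C9-H9 distance of 1.10 Å at the reactant end of the path. The optimised transition state shows a C9-H9 distance of 1.44 Å at the transition state. The forecast of 1.45 Å for C9-H9 came out 0.01 Å too long, which counts as a hit. On the receiving carbon, the calculation has a C8-H9 distance of 1.36 Å. The forecast of 1.35 Å for C8-H9 came out 0.01 Å too short, which counts as a hit. Propene shows a C8-H9 distance of 1.10 Å at the product end of the path. The bond to the leaving nitrogen shows a C8-N2 distance of 1.43 Å at the reactant end of the path and a C8-N2 distance of 2.08 Å at the transition state.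

Back to the imaginary mode: of the stretching of the three forming and breaking bonds in the imaginary mode, C8-H9 makes up 52%. Beside that, of the stretching of the three forming and breaking bonds in the imaginary mode, C9-H9 makes up 47%. And then of the stretching of the three forming and breaking bonds in the imaginary mode, C8-N2 makes up 1%.

Now the electrons: bond orders are Wiberg bond orders in the IAO basis and charges are IAO charges, at B3LYP-D3(BJ)/def2-SVP. The migrating hydrogen carries a charge of 0.13 e on H9 at the reactant end of the path and a charge of 0.13 e on H9 at the transition state. The receiving carbon goes from a charge of 0.09 e on C8 at the reactant end of the path to a charge of -0.07 e on C8 at the transition state. The two bonds to H9 show C8-H9 with a bond order of 0.51 and C9-H9 with a bond order of 0.44. C8-H9 and C9-H9 are about equally far along at the transition state. The bond order of C8-N2 at the transition state, 0.42, and that of C9-H9, 0.44, are about the same. Along the chain from N2 through N4 to C9, the saddle point has N2-N4 with a bond order of 2.25 at the transition state and C9-N4 with a bond order of 1.15.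

How far has each bond come? C8-H9 stands at 54% of its change in bond order, C9-H9 stands at 53% of its change in bond order and C8-N2 stands at 60% of its change in bond order. On average the three forming and breaking bonds stand at 56% of their change in bond order. The blind forecast that the transition state would be late does not hold: this is a central transition state.

Energies close these notes. Energies are given in electronic energy at ωB97M-V/def2-TZVP//B3LYP-D3(BJ)/def2-SVP in the gas phase, unless something else is named, and a barrier is counted from the minimum at the reactant end of the path. The step comes with a reaction energy of 9.0 kcal/mol in electronic energy between the minima at the two ends of the path at ωB97M-V/def2-TZVP//B3LYP-D3(BJ)/def2-SVP in the gas phase. The climb to the saddle point is a barrier in electronic energy above the minimum at the reactant end of the path at ωB97M-V/def2-TZVP//B3LYP-D3(BJ)/def2-SVP in the gas phase that comes to 56.7 kcal/mol. The blind forecast of 42.0 kcal/mol for the barrier in electronic energy above the minimum at the reactant end of the path at ωB97M-V/def2-TZVP//B3LYP-D3(BJ)/def2-SVP in the gas phase came out 14.7 kcal/mol too low.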